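How high is the barrier for this step, and what does its saddle point look like?

Start with what the forecaster saw and what it did not see. The drawn reaction stood before it: `C[S@:4](=[O:6])[C:5](C)(C)[CH:8](C(F)F)C(F)F>>C[S:4][OH:6].C[C:5](C)=[C:8](C(F)F)C(F)F`. It also had the list of bonds that change, the level and the medium. It had no number of the calculation.

As drawn, from left to right, this step is a sulfoxide syn elimination.

Let us read the drawing together. S4 carries a methyl group and O6, and it is joined to C5. C5 carries two methyl groups and is joined to C8. C8 carries H8 and two difluoromethyl groups. H8-O6 forms, while H8-C8 and C5-S4 break. C8-C5 rises to a double bond, and S4-O6 drops to a single bond. The right side holds `CSO` and the alkene `CC(C)=C(C(F)F)C(F)F`.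

From these structures the forecaster reasoned that O6 would take H8 from C8 and that C5-S4 would break in the same step. It expected no intermediate. The forecaster judged the tertiary C5-S4 bond to be weak. It expected positive character at C5 to be well stabilized during the cleavage. It reasoned that the two difluoromethyl groups on C8 would draw electrons away and make H8 more acidic. That acidity should ease the transfer of H8 to the basic oxygen O6. The forecaster expected the formation of a tetrasubstituted alkene to help as well. It concluded that the barrier would sit below that of a simple secondary alkyl sulfoxide. It expected some penalty from the rigid cyclic arrangement.

For the saddle point the forecaster pictured H8 roughly midway between C8 and O6. It expected the new H8-O6 bond to stay clearly longer there than in the product. The forecaster reasoned that a weak C5-S4 bond and a stabilized alkene would not push the saddle point late. It concluded that the transition state would be central. The forecaster guessed a length for H8-C8 and one for H8-O6 to go with that picture.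

Now let us go through the calculation one item at a time. One convention comes first: unless something else is named, barriers are counted from the reactant at its lowest located minimum and given in free energy (harmonic, 1 atm), in the gas phase, at ωB97M-V/def2-TZVP//B3LYP-D3(BJ)/def2-SVP. The overall balance of the step is a reaction energy of -1.1 kcal/mol between the separate, relaxed molecules of the two sides, in free energy (harmonic, 1 atm) at ωB97M-V/def2-TZVP//B3LYP-D3(BJ)/def2-SVP in the gas phase. Now for the climb itself: on the geometries optimised at B3LYP-D3(BJ)/def2-SVP, the saddle point's and those of the minima on both sides, the barrier in free energy (harmonic, 1 atm) above the reactant at its lowest located minimum in the gas phase comes to 14.2 kcal/mol at B3LYP-D3(BJ)/def2-SVP, 18.0 kcal/mol at B3LYP-D3(BJ)/6-31G(d), 19.8 kcal/mol at B3LYP-D3(BJ)/def2-TZVP, 23.7 kcal/mol at M06-2X/def2-TZVP and 24.7 kcal/mol at ωB97M-V/def2-TZVP. The blind forecast of 26.0 kcal/mol for the barrier in free energy (harmonic, 1 atm) above the reactant at its lowest located minimum at ωB97M-V/def2-TZVP//B3LYP-D3(BJ)/def2-SVP in the gas phase lies 1.3 kcal/mol over the calculated value and counts as a hit.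

Next, the hydrogen. H8 begins on C8 with an H8-C8 distance of 1.10 Å at the reactant end of the path, and the path then reaches an H8-C8 distance of 1.37 Å at the transition state. The forecast of 1.35 Å for H8-C8 is 0.02 Å shorter than the calculated value and counts as a hit.

On the oxygen side the calculation has an H8-O6 distance of 0.97 Å at the product end of the path and an H8-O6 distance of 1.23 Å at the transition state. For that distance, the forecast of 1.25 Å for H8-O6 is 0.02 Å longer than the calculated value and counts as a hit.

The sulfur side shows a C5-S4 distance of 1.91 Å at the reactant end of the path and a C5-S4 distance of 2.38 Å at the transition state. One angle belongs here too: an angle H8-C8-C5-S4 of 5° at the transition state.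

Now we can ask how far each bond has come. The bond orders are of Wiberg's kind, in the IAO basis and the charges are IAO charges, at B3LYP-D3(BJ)/def2-SVP. The three bonds in play carry an H8-O6 bond order of 0.45 at the transition state, an H8-C8 bond order of 0.42 and a C5-S4 bond order of 0.45. The bond order of H8-C8 at the transition state, 0.42, and that of C5-S4, 0.45, are about the same. The C8-C5 link shows a C8-C5 bond order of 1.24 at the transition state.

Charges tell their own part of the story. For S4 the path shows a charge of 1.01 e on S4 at the reactant end of the path and a charge of 0.65 e on S4 at the transition state. For O6 it shows a charge of -0.88 e on O6 at the reactant end of the path and a charge of -0.69 e on O6 at the transition state.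

Last come the shares of change. H8-O6 stands at 55% of its change in bond order, and H8-C8 stands at 54% of its change in bond order. At the transition state, H8-O6 and H8-C8 are about equally far along. C5-S4 stands at 44% of its change in bond order at the transition state. The three forming and breaking bonds have made 51% of their change in bond order on average. As to the look of the saddle point, the blind forecast that the transition state would be central holds: the saddle point is central.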